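We start with what is drawn: `[CH2:3]=[S+:7][O-:5].CC(C)C(=O)[CH:8]=[CH2:4]>>CC(C)C(=O)[C@H:8]1[O:5][S:7][CH2:3][CH2:4]1`. C8 carries the isopropyl ketone group and is doubly bonded to C4, a methylene end. On the other partner, C3 is a methylene end doubly bonded to S7, which bears a formal plus charge and holds O5, with its formal minus charge. Two bonds form, C3-C4 and O5-C8. C3-S7 and C4-C8 each drop to a single bond, and O5, S7, C3, C4 and C8 close into a five-membered ring with the ketone group on C8.

The step drawn here, read from left to right, is a 1,3-dipolar cycloaddition of a sulfine (a thiocarbonyl oxide) to an alkene. We follow the exo transition state, with the reacting atoms in a ring of five and the carbonyl group on C8 s-cis.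

What should we pencil in from the structures alone? The forecaster reasoned that the sulfine was a small and reactive dipole and that the acyl group activated the alkene. It expected a low barrier. The forecaster argued that two new sigma bonds would replace the carbon-carbon pi bond and the carbon-sulfur pi character. The forecaster thought the weak sulfur-oxygen link would temper the energy released. It expected the loss of charge separation to make the step clearly downhill.

We need a common footing before we write an energy. Unless something else is named, an energy here is an electronic energy at ωB97M-V/def2-TZVP on geometries from B3LYP-D3(BJ)/def2-SVP in the gas phase, and a barrier is counted from the separated molecules. With that agreed, the saddle point presents a 14.0 kcal/mol barrier in electronic energy above the separated molecules at ωB97M-V/def2-TZVP//B3LYP-D3(BJ)/def2-SVP in the gas phase. The blind forecast of 13.0 kcal/mol for the barrier in electronic energy above the separated molecules at ωB97M-V/def2-TZVP//B3LYP-D3(BJ)/def2-SVP in the gas phase was 1.0 kcal/mol too low, which counts as a hit.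

Now we walk through the kinds of energy for this one saddle point. Zero-point energy is the vibrational energy that a molecule keeps even in its lowest vibrational state. Including that term, we write a 15.8 kcal/mol barrier in electronic energy with zero-point energy above the separated molecules at ωB97M-V/def2-TZVP//B3LYP-D3(BJ)/def2-SVP in the gas phase. Enthalpy is next on the board, and here we have a 15.1 kcal/mol barrier in enthalpy above the separated molecules at ωB97M-V/def2-TZVP//B3LYP-D3(BJ)/def2-SVP in the gas phase. Free energy comes after that, and with the harmonic treatment we write a 28.3 kcal/mol barrier in free energy (harmonic, 1 atm) above the separated molecules at ωB97M-V/def2-TZVP//B3LYP-D3(BJ)/def2-SVP in the gas phase. Put as a shift, going from electronic energy to free energy (harmonic, 1 atm) at B3LYP-D3(BJ)/def2-SVP in the gas phase raises the barrier, counted from the separated molecules, by 14.3 kcal/mol. Then we change how the low modes are handled, and the same saddle point stands at a 28.8 kcal/mol barrier in free energy (low modes after Grimme, 1 atm) above the separated molecules at ωB97M-V/def2-TZVP//B3LYP-D3(BJ)/def2-SVP in the gas phase. The standard state is the last item on our list. We return to the harmonic treatment, which offers a 26.4 kcal/mol barrier in free energy (harmonic, 1 M) above the separated molecules at ωB97M-V/def2-TZVP//B3LYP-D3(BJ)/def2-SVP in the gas phase. The low-mode treatment in that standard state leaves us with a 26.9 kcal/mol barrier in free energy (low modes after Grimme, 1 M) above the separated molecules at ωB97M-V/def2-TZVP//B3LYP-D3(BJ)/def2-SVP in the gas phase.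

Now to where the step leads. The path closes on a -35.9 kcal/mol reaction energy in electronic energy between the minima at the two ends of the path at B3LYP-D3(BJ)/def2-SVP in the gas phase. Our board also carries a -29.8 kcal/mol reaction energy in electronic energy between the minima at the two ends of the path at ωB97M-V/def2-TZVP//B3LYP-D3(BJ)/def2-SVP in the gas phase. We add a -37.4 kcal/mol reaction energy in electronic energy between the separate, relaxed molecules of the two sides at ωB97M-V/def2-TZVP//B3LYP-D3(BJ)/def2-SVP in the gas phase. The blind forecast of -30.0 kcal/mol for the reaction energy in electronic energy between the separate, relaxed molecules of the two sides at ωB97M-V/def2-TZVP//B3LYP-D3(BJ)/def2-SVP in the gas phase was 7.4 kcal/mol too high.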